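`Cl[C:5]#[N+:6][N-:9]c1ccccc1.COC(=O)[CH:2]=[CH2:4]`

Both reactions share one partner, `Cl[C:5]#[N+:6][N-:9]c1ccccc1`, with chlorine on C5, a formal positive charge on N6, a formal negative charge on N9 and a phenyl ring on N9. Both also share one outcome: an alkene with the double bond C2-C4 meets this partner, C5-C2 and N9-C4 form in the same step, and a ring of five atoms results. C2-C4 drops to a single bond, C5-N6 is drawn double in the products, and chlorine stays on C5.

With a methoxycarbonyl group the reaction is drawn `Cl[C:5]#[N+:6][N-:9]c1ccccc1.COC(=O)[CH:2]=[CH2:4]>>COC(=O)[C@@H:2]1[C:5](Cl)=[N:6][N:9](c2ccccc2)[CH2:4]1`. With an acetamido group it is drawn `Cl[C:5]#[N+:6][N-:9]c1ccccc1.CC(=O)N[CH:2]=[CH2:4]>>CC(=O)N[C@@H:2]1[C:5](Cl)=[N:6][N:9](c2ccccc2)[CH2:4]1`. Nothing else differs. In one member C2 carries the carbon of the methoxycarbonyl group, in the other the nitrogen of the acetamido group. C2 gains a bond in the reaction, and the change therefore sits directly on a reacting atom, while C4 stays a methylene end in both.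

Two questions are open. What does the change do to the barrier? What differs at the transition state once the group is swapped?

Any answer needs a convention for the energies: energies are given in electronic energy at ωB97M-V/def2-TZVP//B3LYP-D3(BJ)/def2-SVP in the gas phase and a barrier is counted from the separated molecules, unless something else is named. For the first question, going from the methoxycarbonyl member to the acetamido member raises the barrier in electronic energy above the separated molecules at ωB97M-V/def2-TZVP//B3LYP-D3(BJ)/def2-SVP in the gas phase by 4.7 kcal/mol, from 0.3 kcal/mol to 5.0 kcal/mol. One pair of barriers from one method deserves a second pair beside it: the barrier in electronic energy above the separated molecules at B3LYP-D3(BJ)/def2-SVP in the gas phase for the acetamido member, 1.2 kcal/mol, is higher than that for the methoxycarbonyl member, -3.7 kcal/mol.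

A barrier is one number, and the structure behind it needs its own inspection. For that inspection, the charges are IAO charges and the bond orders are of Wiberg's kind, in the IAO basis, at B3LYP-D3(BJ)/def2-SVP. Where on the path does the saddle point lie? The transition state is early in both members.

The varied group stands on C2. The bond to ask about is C5-C2, and then its partner N9-C4. Has either one come further in either member? N9-C4 and C5-C2 are about equally far along at the transition state of the methoxycarbonyl member, and at the transition state of the acetamido member, C5-C2 and N9-C4 are about equally far along. Across the pair, the two members are about the same in the share of its change in bond order that C5-C2 has made, the share of its change in bond order that N9-C4 has made, the charge on C5 and the charge on N9, all at the transition state.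

Where does each step end? The reaction energy in electronic energy between the separate, relaxed molecules of the two sides at ωB97M-V/def2-TZVP//B3LYP-D3(BJ)/def2-SVP in the gas phase for the acetamido member, -71.9 kcal/mol, is higher than that for the methoxycarbonyl member, -73.6 kcal/mol.

The two alkene carbons remain to be inspected. What charge sits on C2, the atom that carries the group? The charge on C2 at the transition state of the acetamido member, -0.03 e, is more positive than that at the transition state of the methoxycarbonyl member, -0.20 e. And on its neighbour C4, the methylene end? The charge on C4 at the transition state of the methoxycarbonyl member, -0.24 e, is more positive than that at the transition state of the acetamido member, -0.31 e.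

Does the charge on C4 go along with the barrier in this pair?

In this pair the lower barrier in electronic energy above the separated molecules at ωB97M-V/def2-TZVP//B3LYP-D3(BJ)/def2-SVP in the gas phase goes with the less negative charge on C4 at the transition state.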